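`CCC(=O)[C@H:7]1[CH2:3][C:5](=O)[O:9]1`

Two bonds have to break, C3-C7 and O9-C5. C3-C5 rises to a double bond, and C7-O9 rises to a double bond. The starting material is `CCC(=O)[C@H:7]1[CH2:3][C:5](=O)[O:9]1`, a four-membered ring of three carbons and one oxygen, with a carbonyl on one ring carbon and a propanoyl side chain on another. The ring comes apart into two molecules, `CCC(=O)[CH:7]=[O:9]` and `[CH2:3]=[C:5]=O`. C7 stays with the side chain and carries O9 away as a new carbonyl, while C3 and C5 leave as the other fragment with their own oxygen.

A chemist who wants to know what this takes asks how high the saddle point between these structures stands. Which number is that, though? How far does it move from one kind of energy to the next, and how far from one level of theory to another on the very same geometries?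

Unless something else is named, an energy here is an electronic energy at ωB97M-V/def2-TZVP on geometries from B3LYP-D3(BJ)/def2-SVP in the gas phase, and a barrier is counted from the reactant at its lowest located minimum. For this ring opening the calculation finds a barrier of 59.1 kcal/mol in electronic energy above the reactant at its lowest located minimum at ωB97M-V/def2-TZVP//B3LYP-D3(BJ)/def2-SVP in the gas phase. Bare electronic energy is where the reading starts; the other kinds of energy are built on the same saddle point and the same minima, one at a time.

The next stop shows a barrier of 55.9 kcal/mol in electronic energy with zero-point energy above the reactant at its lowest located minimum at ωB97M-V/def2-TZVP//B3LYP-D3(BJ)/def2-SVP in the gas phase. Going from electronic energy to electronic energy with zero-point energy at B3LYP-D3(BJ)/def2-SVP in the gas phase lowers the barrier, counted from the reactant at its lowest located minimum, by 3.2 kcal/mol. One stop on, the step stands at a barrier of 56.4 kcal/mol in enthalpy above the reactant at its lowest located minimum at ωB97M-V/def2-TZVP//B3LYP-D3(BJ)/def2-SVP in the gas phase. Going from electronic energy to enthalpy at B3LYP-D3(BJ)/def2-SVP in the gas phase lowers the barrier, counted from the reactant at its lowest located minimum, by 2.7 kcal/mol.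

The free energy of activation is the gap in free energy between the reactant and the saddle point, the quantity from which a rate is reckoned. For this ring opening that quantity comes out as a barrier of 55.5 kcal/mol in free energy (harmonic, 1 atm) above the reactant at its lowest located minimum at ωB97M-V/def2-TZVP//B3LYP-D3(BJ)/def2-SVP in the gas phase. Going from electronic energy to free energy (harmonic, 1 atm) at B3LYP-D3(BJ)/def2-SVP in the gas phase lowers the barrier, counted from the reactant at its lowest located minimum, by 3.6 kcal/mol.

Two choices remain inside the free energy: the treatment of the low modes and the standard state. With the low modes handled the other way, the saddle point sits at a barrier of 55.5 kcal/mol in free energy (low modes after Grimme, 1 atm) above the reactant at its lowest located minimum at ωB97M-V/def2-TZVP//B3LYP-D3(BJ)/def2-SVP in the gas phase. Going from electronic energy to free energy (low modes after Grimme, 1 atm) at B3LYP-D3(BJ)/def2-SVP in the gas phase lowers the barrier, counted from the reactant at its lowest located minimum, by 3.7 kcal/mol. With the other standard state, the calculation has a barrier of 55.5 kcal/mol in free energy (harmonic, 1 M) above the reactant at its lowest located minimum at ωB97M-V/def2-TZVP//B3LYP-D3(BJ)/def2-SVP in the gas phase. Both choices at once bring a barrier of 55.5 kcal/mol in free energy (low modes after Grimme, 1 M) above the reactant at its lowest located minimum at ωB97M-V/def2-TZVP//B3LYP-D3(BJ)/def2-SVP in the gas phase.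

What happens when only the method changes and the geometries stay put? With the saddle point and the minima on both sides kept as optimised at B3LYP-D3(BJ)/def2-SVP, the barrier in electronic energy above the reactant at its lowest located minimum in the gas phase comes to 53.8 kcal/mol at B3LYP-D3(BJ)/def2-SVP, 54.8 kcal/mol at B3LYP/6-31G(d), 61.5 kcal/mol at M06-2X/6-31G(d), 60.7 kcal/mol at ωB97X-D/def2-TZVP and 59.1 kcal/mol at ωB97M-V/def2-TZVP. One by one, going from B3LYP-D3(BJ)/def2-SVP to B3LYP/6-31G(d)//B3LYP-D3(BJ)/def2-SVP, in electronic energy in the gas phase, moves the barrier, counted from the reactant at its lowest located minimum, by 1.0 kcal/mol, which counts as about the same. Next, going from B3LYP-D3(BJ)/def2-SVP to M06-2X/6-31G(d)//B3LYP-D3(BJ)/def2-SVP, in electronic energy in the gas phase, raises the barrier, counted from the reactant at its lowest located minimum, by 7.7 kcal/mol. And finally, going from B3LYP-D3(BJ)/def2-SVP to ωB97X-D/def2-TZVP//B3LYP-D3(BJ)/def2-SVP, in electronic energy in the gas phase, raises the barrier, counted from the reactant at its lowest located minimum, by 6.9 kcal/mol.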